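Which bonds change when the ring in `CC(C)C[C:2]1=[CH:5][S:8][C:9](C)(C)[CH:4]=[CH:7]1>>CC(C)C/[C:2]([CH:5]=[S:8])=[CH:7]/[CH:4]=[C:9](C)C` opens, and how large a barrier does that take?

S8-C9 is the one bond that has to break. The step drawn here, read from left to right, is a six-electron ring opening of a 2H-thiopyran, in which the bond from sulfur to the saturated ring carbon breaks, to an open-chain thiocarbonyl compound with a cis middle double bond.

Take the reactant atom by atom. It is a six-membered ring of five carbons and one sulfur, and S8 is bonded to C5 and C9. C9 is the saturated ring carbon and bears two methyl groups. C5 bears one hydrogen and is double-bonded to C2, which carries the isobutyl group. C4 and C7 bear one hydrogen each and share the second ring double bond.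

Once S8-C9 has broken, the atoms form an open chain that runs from S8 through C5, C2, C7 and C4 to C9. Along that chain S8-C5 rises to a double bond, C2-C5 drops to a single bond, C7-C2 rises to a double bond, C4-C7 drops to a single bond, and C9-C4 rises to a double bond. In the product S8 is a chain end bonded to C5 alone, C9 is a chain end with its two methyl groups, and C2 holds the isobutyl group as a side branch.

Both barriers start from the reactant at its lowest located minimum; B3LYP-D3(BJ)/def2-SVP is the level of geometries, harmonic frequencies and energies alike; the gas is ideal, 1 atm, 298.15 K; in this class one molecule passes through the saddle point. Zero-point energy, thermal enthalpy and entropy all change on the way up; the first two changes, and minus the temperature times the third, make the electronic barrier a free energy of activation. This step's barrier goes from 24.1 kcal/mol in electronic energy to 22.2 kcal/mol in free energy: by -1.9 kcal/mol. One molecule keeps its translation and nearly all its rotation: the entropy term alone comes to -0.6 kcal/mol. The class is counted over 290 steps: their median correction is -1.6 kcal/mol, and four in five of them fall between -2.0 kcal/mol and -1.2 kcal/mol; the step told here lies inside that range. The class's lesson for a further step: electronic barrier less 1.6 kcal/mol for the barrier in free energy; a margin of 0.4 kcal/mol covered at least four in five counted steps. Checked on this step itself: 22.5 kcal/mol from the rule, 22.2 kcal/mol from the calculation, a distance of 0.3 kcal/mol, inside the margin. On the same geometries the more reliable ωB97M-V/def2-TZVP gives this step an electronic barrier of 32.2 kcal/mol.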